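`C[C:5](C)=[CH2:1].O=[N+]([O-])c1ccc([C:9](=[O:7])[O:3][OH:8])cc1>>C[C:5]1(C)[CH2:1][O:8]1.O=[N+]([O-])c1ccc([C:9]([OH:7])=[O:3])cc1`

`C[C:5](C#N)=[CH2:1].O=[N+]([O-])c1ccc([C:9](=[O:7])[O:3][OH:8])cc1>>C[C@@:5]1(C#N)[CH2:1][O:8]1.O=[N+]([O-])c1ccc([C:9]([OH:7])=[O:3])cc1`

The two reactions shown share their class: either one, taken from left to right as drawn, is an epoxidation of an alkene by a peracid (the Prilezhaev reaction).

Both the methyl member and the cyano member have the same peracid on the left-hand side, and the same bonds change between the same named atoms. In that peracid a nitro-substituted benzene ring carries C9, C9 carries the doubly bonded O7 and the singly bonded O3, O3 is joined to O8, and O8 bears H8. Its partner on the left-hand side is an alkene with the double bond C1-C5, where C1 is a methylene end and C5 is the substituted carbon. The right-hand side holds an epoxide and a carboxylic acid. The epoxide is a three-membered ring. Its ring atoms are C1, C5 and O8: the new bonds C1-O8 and C5-O8 form, and C1-C5 drops to a single bond. O8-O3 breaks and O8-H8 breaks. On the right-hand side the former H8 is bonded to O7: H8-O7 forms, C9-O7 drops to a single bond and O3-C9 rises to a double bond. The one group that is changed stands on C5. In the methyl member C5 bears two methyl groups; in the cyano member it bears one methyl group and the cyano group. On both sides the varied group sits directly on C5, an atom whose bonds change: on a carbon of the double bond on the left-hand side, on a carbon of the epoxide ring on the right-hand side.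

Only the level changes; the reaction energies stay electronic and in the gas phase; lower means further towards the negative; at 1.0 kcal/mol or less apart, two reaction energies are too close to call; for both members the reaction energy is taken between the separate, relaxed molecules of the two sides, right-hand side less left-hand side; reactants and products keep the structures optimised at B3LYP-D3(BJ)/def2-SVP, at whichever level their energy is computed.

The methyl member's reaction energy at B3LYP/def2-SVP amounts to -50.8 kcal/mol, the cyano member's to -45.5 kcal/mol; the difference comes to 5.3 kcal/mol, and the lower value belongs to the methyl member.

At B3LYP-D3(BJ)/def2-SVP the reaction energy of the methyl member is -50.7 kcal/mol and that of the cyano member -45.3 kcal/mol: a difference of 5.4 kcal/mol, and the methyl member lies lower.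

On paper, the cyano member's reaction forwards and the methyl member's backwards add up to an exchange, whose energy is the cyano member's reaction energy less the methyl member's.

As the level changes, the methyl member's reaction energy shifts by +0.1 kcal/mol, the cyano member's by +0.2 kcal/mol; with its sign, the difference is +5.3 kcal/mol before and +5.4 kcal/mol after the change, 0.1 kcal/mol apart.

In this class, where 570 pairs of 412 reactions are counted, the median sizes are 0.1 kcal/mol for the shift of a reaction energy and 0.1 kcal/mol for the change of a difference; in eight pairs out of ten the change stays at 0.2 kcal/mol or less; 315 pairs can be ranked at B3LYP/def2-SVP, and at B3LYP-D3(BJ)/def2-SVP the ranking is unchanged in 309, reversed in none and lost, as too close, in 6; this pair was itself counted.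

On a further pair from this class, take the difference as it stands at B3LYP/def2-SVP and use that value at B3LYP-D3(BJ)/def2-SVP: eight pairs out of ten stay within 0.2 kcal/mol; the ranking is kept in 309 of 315 ranked pairs; here the difference is no steadier than a single reaction energy, whose median shift is 0.1 kcal/mol against 0.1 kcal/mol; the counts compare one setting with the other and give no verdict on either level.

Carried over unchanged, this pair's difference would be off by 0.1 kcal/mol, within the 0.2 kcal/mol allowed; and the methyl member keeps the lower reaction energy from B3LYP/def2-SVP to B3LYP-D3(BJ)/def2-SVP.

How often such an estimate holds was counted on some computed cases of the class; for further cases it may hold less often.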